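`FC(F)[C:7]#[N+:4][N-:6]c1ccccc1.CN(C)[C:8]#[N:1]`

Two bonds have to be made, C7-N1 and N6-C8, and the drawing marks none for breaking: `FC(F)[C:7]#[N+:4][N-:6]c1ccccc1.CN(C)[C:8]#[N:1]>>CN(C)[c:8]1[n:6](-c2ccccc2)[n:4][c:7](C(F)F)[n:1]1`. As drawn, from left to right, this step is a 1,3-dipolar cycloaddition of a nitrile imine to a cyano group. Partner A is `FC(F)[C:7]#[N+:4][N-:6]c1ccccc1`, which bears N4, N6 and C7, and partner B is `CN(C)[C:8]#[N:1]`, which bears N1 and C8. On partner A, C7 carries the difluoromethyl group and N6 carries the phenyl ring, with N4 between them. The drawing joins C7 to N4 by a triple bond and N4 to N6 by a single bond, with a formal plus on N4 and a formal minus on N6. On partner B, C8 carries the dimethylamino group, and a triple bond joins it to N1, the nitrogen end of the cyano group. The product holds a ring of five atoms, and both new bonds lie in it.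

Throughout, charges are IAO charges and bond orders are Wiberg bond orders in the IAO basis, at B3LYP-D3(BJ)/def2-SVP. Three things stay open from the drawing alone. Which of the two new bonds comes on first, or do both close in the same moment? How far has each come at the top of the climb? And what does each partner pay to get there?

Start with the sequence. Along the path C7-N1 changes before N6-C8, and the path runs in two stages through a single transition state, with no minimum between them. The saddle point shows lengths of 1.97 Å for C7-N1 and 2.79 Å for N6-C8 at the transition state. For comparison, the finished ring has C7-N1 measuring 1.36 Å at the product end of the path and N6-C8 measuring 1.38 Å. How far has each new bond come in bond order? C7-N1 has covered 27% of the way to its product bond order at the transition state, and N6-C8 has covered 6% of the way to its product bond order. The two forming bonds have made 16% of their change in bond order on average, and the saddle point is early. And the bonds already joining the reacting atoms? The saddle point carries N4-N6 with a bond order of 1.39 at the transition state, C7-N4 with a bond order of 1.99 and N1-C8 with a bond order of 2.52. Which bond does the motion across the saddle point stretch? The calculation has a single imaginary frequency of 345i cm-1, and of the stretching of the two forming bonds in the imaginary mode, C7-N1 makes up 89%.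

Which pairing of filled and empty orbitals lies closer, partner A giving to partner B or the reverse? The gap from the HOMO of partner A to the LUMO of partner B at B3LYP-D3(BJ)/def2-SVP, 7.2 eV, is larger than the gap from the HOMO of partner B to the LUMO of partner A at B3LYP-D3(BJ)/def2-SVP, 4.8 eV.

For the energies, unless something else is named, barriers are counted from the complex of the two partners and given in free energy (harmonic, 1 atm), in the gas phase, at ωB97M-V/def2-TZVP//B3LYP-D3(BJ)/def2-SVP. What does it cost to bend each partner into shape? The electronic distortion energy of partner B at B3LYP-D3(BJ)/def2-SVP in the gas phase, 1.0 kcal/mol, is smaller than that of partner A, 16.5 kcal/mol. Against that cost stands an electronic interaction energy of -19.0 kcal/mol between the two distorted partners at the transition state at B3LYP-D3(BJ)/def2-SVP in the gas phase. How high is the climb? The calculation puts the step at a barrier of 13.8 kcal/mol above the complex of the two partners, in free energy (harmonic, 1 atm) at ωB97M-V/def2-TZVP//B3LYP-D3(BJ)/def2-SVP in the gas phase. Where does the step end? The path closes with a -70.3 kcal/mol reaction energy between the minima at the two ends of the path, in free energy (harmonic, 1 atm) at ωB97M-V/def2-TZVP//B3LYP-D3(BJ)/def2-SVP in the gas phase.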